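`c1cncc(-[n:6]2[n:5][cH:2][n:3][n:7]2)c1>>c1cncc([N-:6][N+:5]#[CH:2])c1.[N:3]#[N:7]`

`CC[n:6]1[n:5][cH:2][n:3][n:7]1>>CC[N-:6][N+:5]#[CH:2].[N:3]#[N:7]`

The two reactions drawn here belong to one class: read from left to right, each is a loss of dinitrogen from a 2-substituted tetrazole to a nitrile imine.

In the 3-pyridyl member and the ethyl member alike, the reactant is a tetrazole, a five-membered ring of four nitrogen atoms and one carbon atom. Read around the ring, the atoms run N6, N5, C2, N3, N7 and back to N6, and C2 carries the ring's one hydrogen. The drawn bond changes are the same in both members: C2-N3 and N6-N7 break, and no bond forms between atoms that are apart in the reactant. The ring opens at these two places and gives two fragments. N3 and N7 depart as dinitrogen, drawn with a triple bond between them. N6, N5 and C2 remain joined as an open chain, the nitrile imine, drawn with a triple bond between N5 and C2, a formal positive charge on N5 and a formal negative charge on N6; the hydrogen stays on C2. One group is changed, and it sits directly on N6, which loses a ring bond. The 3-pyridyl member bears there a pyridine ring, joined through its carbon at the third position counted from the ring nitrogen. The ethyl member bears a two-carbon chain, joined through its methylene carbon. In each product, that group remains on N6.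

All barriers here come from one level, B3LYP-D3(BJ)/def2-SVP, in the gas phase; either member's barrier starts from the reactant at its lowest located minimum; each structure is optimised at B3LYP-D3(BJ)/def2-SVP, and the harmonic frequencies are computed on it at the same level; at 1.0 kcal/mol or less a gap counts as too close to call; the free energies are for 298.15 K, each molecule taken as an ideal gas at 1 atm.

The 3-pyridyl member comes to a barrier of 39.2 kcal/mol in electronic energy, the ethyl member to one of 46.1 kcal/mol; the gap is 6.9 kcal/mol, and the lower barrier is the 3-pyridyl member's.

In free energy, the 3-pyridyl member has a barrier of 34.2 kcal/mol and the ethyl member one of 40.9 kcal/mol, a gap of 6.7 kcal/mol with the 3-pyridyl member as the lower.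

From electronic energy to free energy the 3-pyridyl member's barrier moves by -5.0 kcal/mol and the ethyl member's by -5.2 kcal/mol; the gap, the ethyl member's barrier less the 3-pyridyl member's, goes from +6.9 kcal/mol to +6.7 kcal/mol: a move of 0.2 kcal/mol.

With 46 pairs of 46 reactions of this class counted, the same change of the kind of energy moves a barrier by 4.7 kcal/mol in the median and a pair's gap by 0.2 kcal/mol, sizes without sign; eight of ten gaps move by 0.6 kcal/mol or less; the order that is called in electronic energy, in 30 pairs, stands in free energy in 25, is turned round in none and is too close to call in 5; the count holds this pair too.

As for a further pair of this class, the gap in electronic energy stands for the gap in free energy, give or take 0.6 kcal/mol in eight cases of ten; the barriers themselves move at least twice as far: 4.7 kcal/mol in the median against 0.2 kcal/mol; these numbers are on the change of the kind of energy alone, not on how true the harmonic treatment is.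

Worked on this pair: a move of 0.2 kcal/mol, within the 0.6 kcal/mol that eight of ten keep; the pair's order holds: the 3-pyridyl member has the lower barrier in electronic energy and in free energy.

How often such an estimate holds was counted on some computed cases of the class; for further cases it may hold less often.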